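`O=C1CC[N+:4](=[CH2:7])[N-:1]1.COC(OC)[CH:9]=[CH2:5]>>COC(OC)[C@@H:9]1[N:1]2C(=O)CC[N:4]2[CH2:7][CH2:5]1`

`O=C1CC[N+:4](=[CH2:7])[N-:1]1.COB(OC)[CH:9]=[CH2:5]>>COB(OC)[C@H:9]1[N:1]2C(=O)CC[N:4]2[CH2:7][CH2:5]1`

One class holds both reactions shown: taken from left to right as drawn, either one is a 1,3-dipolar cycloaddition of an azomethine imine to an alkene.

The dimethoxymethyl member and the dimethoxyboryl member have one left-hand partner in common, the azomethine imine `[CH2:7]=[N+:4]1CCC(=O)[N-:1]1`: a five-membered ring of N1, N4, a carbonyl carbon and two methylene carbons, with a formal negative charge on N1, a formal positive charge on N4, and an exocyclic methylene carbon, C7, double-bonded to N4. The other left-hand partner in each member is a monosubstituted alkene with a terminal methylene carbon, C5, and a substituted carbon, C9. The right-hand side of each member is one molecule, a bicycle of two five-membered rings that share the nitrogen atoms N1 and N4; the new ring holds N1, N4, C7, C5 and C9. Two bonds form, C7-C5 and N1-C9. C7-N4 drops to a single bond, C5-C9 drops to a single bond, and the formal charges on N1 and N4 are gone. The changed group stands on C9: a dimethoxymethyl group, joined through its carbon, in the dimethoxymethyl member, and a dimethoxyboryl group, joined through its boron, in the dimethoxyboryl member. On each side the group sits on an atom whose bonds change: C9 is an alkene carbon on the left-hand side and a ring carbon bonded to N1 and C5 on the right-hand side.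

The structures of reactants and products were optimised once, at B3LYP-D3(BJ)/def2-SVP, and their harmonic frequencies come from that level too; right-hand side less left-hand side, taken between the separate, relaxed molecules of the two sides: that is either member's reaction energy; reaction energies are ranked with their signs, the more negative being the lower, and not ranked at 1.0 kcal/mol or less apart; the reaction energies compared come from the single level B3LYP-D3(BJ)/def2-SVP, for the gas phase; free energy is meant at 298.15 K, with each molecule as an ideal gas at 1 atm; two molecules end as one in both reactions: translation and rotation are given up for vibration, a loss of entropy that the free energy counts and the electronic energy does not.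

For the reaction energy in electronic energy the calculation returns -47.9 kcal/mol for the dimethoxymethyl member and -44.8 kcal/mol for the dimethoxyboryl member: a difference of 3.1 kcal/mol, and the dimethoxymethyl member lies lower.

In free energy the reaction energy of the dimethoxymethyl member is -27.8 kcal/mol and that of the dimethoxyboryl member -25.3 kcal/mol; the two differ by 2.5 kcal/mol, with the dimethoxymethyl member the lower.

Subtracting the dimethoxymethyl member's reaction energy from the dimethoxyboryl member's gives the energy of a formal exchange: the dimethoxyboryl member's reaction forwards, the dimethoxymethyl member's backwards.

The dimethoxymethyl member's reaction energy shifts by +20.1 kcal/mol between electronic energy and free energy; the dimethoxyboryl member's shifts by +19.5 kcal/mol: the difference goes from +3.1 kcal/mol to +2.5 kcal/mol, a change of 0.6 kcal/mol.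

For 288 counted pairs from 303 reactions of the class, a pair's difference changes by a median of 0.5 kcal/mol, against 18.9 kcal/mol for a reaction energy alone, both as sizes; in eight pairs out of ten the change is 0.9 kcal/mol or less; a lower member can be named in electronic energy in 200 pairs: in free energy the same member is lower in 175, the other in none, and the call is too close in 25; this pair is one of the pairs counted for the class.

On a further pair from this class, take the difference as it stands in electronic energy and use that value in free energy: eight pairs out of ten stay within 0.9 kcal/mol; the lower member stays the lower in 175 of 200 pairs that can be ranked; single reaction energies are shifted at least twice as much, 18.9 kcal/mol against 0.5 kcal/mol in the median; agreement between the two settings is counted; the accuracy of the harmonic treatment is a separate matter.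

In this pair the difference changes by 0.6 kcal/mol, within the rule's 0.9 kcal/mol; and the dimethoxymethyl member keeps the lower reaction energy from electronic energy to free energy.

How often such an estimate holds was counted on some computed cases of the class; for further cases it may hold less often.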